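`F[B-:5](F)([CH2:4][CH:7]=[CH2:6])[N+:2](C1OCCO1)=[CH2:9]`

Six atoms make up the ring in which the bonds change: C4, B5, N2, C9, C6 and C7. The reaction as drawn is `F[B-:5](F)([CH2:4][CH:7]=[CH2:6])[N+:2](C1OCCO1)=[CH2:9]>>F[B:5](F)[N:2](C1OCCO1)[CH2:9][CH2:6][CH:7]=[CH2:4]`. As drawn, from left to right, this step is a transfer of the allyl group from boron to the imine carbon within the adduct of an allylborane with an imine, over a ring of six, giving an aminoborane. On the left side, B5 carries two fluorines and a formal negative charge, and it is bonded to C4 and to N2. N2 carries a formal positive charge and is double-bonded to the methylene carbon C9. N2 also bears a saturated ring of five atoms with two oxygens in it, attached through the carbon between those oxygens. C4 is the methylene end of the allyl group; it is bonded to C7, and C7 is double-bonded to the terminal carbon C6. On the right side, C9 is bonded to N2 and to C6, B5 still holds its two fluorines and N2, and the double bond lies between C7 and C4. The formal charges on B5 and N2 are gone. As drawn, C6-C9 forms and C4-B5 breaks. C6-C7 drops to a single bond, C7-C4 rises to a double bond, and N2-C9 drops to a single bond. In the calculation, the six atoms at the saddle point lie roughly as in the boat form of cyclohexane, not as in its chair form. The path runs in one stage.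

For the numbers below, unless something else is named, barriers are counted from the minimum at the reactant end of the path and given in electronic energy, in the gas phase, at B3LYP-D3(BJ)/def2-SVP. Throughout, by bond order is meant the Wiberg bond order in the IAO basis, by charge the IAO charge. Where on the path does the transition state lie? The transition state lies at 45% of the stretch of the path in which the bonds change. The pairs to look at there are C6 with C9 and C4 with B5: 45% into the stretch of the path in which the bonds change, the electronic energy at B3LYP-D3(BJ)/def2-SVP in the gas phase stands at 9.7 kcal/mol above the minimum at the reactant end of the path; C6-C9 is 2.11 Å long (bond order 0.44), C4-B5 is 1.87 Å long (0.55). How high does the path go? The path has a barrier that comes to 9.7 kcal/mol above the minimum at the reactant end of the path, in electronic energy at B3LYP-D3(BJ)/def2-SVP in the gas phase; beside it stands a barrier that comes to 13.9 kcal/mol above the minimum at the reactant end of the path, in electronic energy at ωB97M-V/def2-TZVP//B3LYP-D3(BJ)/def2-SVP in the gas phase. How far has the change in bond order gone at the transition state? The two forming and breaking bonds have made 40% of their change in bond order at the transition state, on average: by that measure (under 40% early, over 60% late) it is central; where it lies on the way, in per cent of the stretch, is another measure. Beyond the transition state, C6-C9 and C4-B5 are again the bonds to look at: 75% into the stretch of the path in which the bonds change, the electronic energy at B3LYP-D3(BJ)/def2-SVP in the gas phase stands at 5.6 kcal/mol below the minimum at the reactant end of the path; C6-C9 is 1.72 Å long (bond order 0.87), C4-B5 is 2.21 Å long (0.18). At 75% of that stretch the path is not yet at its end: the energy there lies 21.4 kcal/mol above the minimum at the product end of the path. The calculation gives a reaction energy of -27.0 kcal/mol between the minima at the two ends of the path, in electronic energy at B3LYP-D3(BJ)/def2-SVP in the gas phase.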